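`CCC(=O)[C:1](=[CH2:9])[CH2:6][N+:7](C)(C)[O-:4]>>CCC(=O)[C:1]([CH2:9][O:4][N:7](C)C)=[CH2:6]`

`C[N+:7](C)([CH2:6][C:1](C1CCC1)=[CH2:9])[O-:4]>>C[N:7](C)[O:4][CH2:9][C:1](C1CCC1)=[CH2:6]`

Each of the two reactions drawn here, read from left to right, is a [2,3]-Meisenheimer rearrangement of an allylic amine oxide.

What stays the same in both reactions is the reacting frame. Each reactant is an amine oxide: N7 bears two methyl groups, the formally negative oxygen O4 and the methylene carbon C6, and it carries the formal positive charge. C6 is bonded to C1, and C1 is double-bonded to the terminal methylene carbon C9. In both reactions the bond C9-O4 forms and the bond C6-N7 breaks. C1-C6 rises to a double bond, and C9-C1 drops to a single bond. The one group that is changed sits on C1. In the propanoyl member it is a propanoyl group, a ketone whose carbonyl carbon is bonded to C1 and carries an ethyl chain. In the cyclobutyl member it is a cyclobutyl group, bonded to C1 through one ring carbon. C1 is neither end of the bond that forms nor of the bond that breaks; it stands next to C9 and C6, the carbon ends of those two bonds. In the uncharged products, O4 is bonded to C9 and to N7, which keeps its two methyl groups, and C6 is the terminal methylene carbon of the alkene. Each product is a hydroxylamine ether that retains its member's group on C1.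

A gap is called only where it is larger than 1.0 kcal/mol; for either member a barrier is the height above the reactant at its lowest located minimum; one set of geometries, from B3LYP-D3(BJ)/def2-SVP, serves both kinds of energy, and the harmonic frequencies come from there too; all barriers here come from one level, B3LYP-D3(BJ)/def2-SVP, in the gas phase; for the free energies every molecule counts as an ideal gas at 1 atm and 298.15 K.

The propanoyl member comes to a barrier of 10.0 kcal/mol in electronic energy, the cyclobutyl member to one of 14.7 kcal/mol; the propanoyl member's is the lower by 4.7 kcal/mol.

In free energy, the propanoyl member has a barrier of 9.6 kcal/mol and the cyclobutyl member one of 12.9 kcal/mol: the propanoyl member has the lower barrier, by 3.3 kcal/mol.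

The change from electronic energy to free energy moves the propanoyl member's barrier by -0.4 kcal/mol and the cyclobutyl member's by -1.8 kcal/mol: the gap (the cyclobutyl member's barrier less the propanoyl member's) goes from +4.7 kcal/mol to +3.3 kcal/mol and so moves by 1.4 kcal/mol.

Taking the counted pairs of the class together, 196 pairs of 103 reactions, 1.2 kcal/mol is the median size of a barrier's move and 0.6 kcal/mol that of a gap's; eight of ten gaps move by 1.0 kcal/mol or less; the order that is called in electronic energy, in 110 pairs, stands in free energy in 94, is turned round in none and is too close to call in 16; this pair is among those counted.

Should a further pair of this class come up, the gap in free energy is usually found within 1.0 kcal/mol of the gap in electronic energy; against a gap's 0.6 kcal/mol, a barrier's own median move is 1.2 kcal/mol: twice as much or more; these numbers leave aside how near the harmonic treatment comes to the truth.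

This pair's own move of the gap, 1.4 kcal/mol, lies beyond the 1.0 kcal/mol that covers eight cases of ten; and the order stands: the lower barrier is the propanoyl member's in electronic energy and in free energy.

How often such an estimate holds was counted on some computed cases of the class; for further cases it may hold less often.

Outside that comparison, on the same geometries, the more reliable ωB97M-V/def2-TZVP gives electronic barriers of 17.3 kcal/mol for the propanoyl member and 25.2 kcal/mol for the cyclobutyl member.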